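A: Watch the bonds in this step: `[Rh+2:1]<-1<-2<-3<-4(<-[n:3]5c(cccc5-c5[cH:4]c(OC)c(OC)c(OC)c5)C(=O)[NH:2]c5n[nH]nn5)(<-[c]5([c]4([c-]3([c]2([c]51C)C)C)C)C)[O:5]C(C)=[O:6]>>[Rh+2:1]<-1<-2<-3<-45(<-[c-]6(C)[c]4([c]1([c]2([c]63C)C)C)C)(<-[O:5]=C(C)[OH:6])<-[n:3]1c(-c2cc(OC)c(OC)c(OC)[c:4]52)cccc1C(=O)[NH:2]c1n[nH]nn1`.
B: By the drawing, Rh1-C4 and H4-O6 form, and C4-H4 breaks.
A: The drawing shows a metalation of an aromatic carbon by rhodium, with the proton passed to a bound carboxylate.
B: H4 sits on C4 of the aryl ring with the methoxy groups, and O6 is the free oxygen of the acetate.
A: The origin of energies and geometries is a neural network potential named OrbMol v2.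
B: At the start Rh1 holds pentamethylcyclopentadienyl and acetate, and N3 of a pyridine ring sits on the metal as well.
A: The aryl ring hangs on one flank of that pyridine; on the other flank stands an amide whose nitrogen holds H2 and a tetrazole ring.
B: What charge does the whole complex carry?
A: The complex bears a single positive charge in all, with no counterion.
B: Does the metal touch anything the drawing leaves out?
A: At the start C4 is within reach of Rh1, a contact that is not drawn.
B: How do the moving atoms travel along the path?
A: Before the step Rh1-C4 is 2.40 Å, at the saddle point 2.16 Å, after the step 2.03 Å. C4-H4 is 1.09 Å before the step and 1.33 Å at the transition state. At the transition state H4-O6 is 1.29 Å, after the step 0.99 Å.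
B: Does H4 travel in a line between C4 and O6?
A: The angle C4-H4-O6 is 173° at the saddle.
B: What angle does the metal hold between O5 and C4?
A: The angle O5-Rh1-C4 measures 94° in the transition structure.
B: A five-membered ring closes through Rh1, N3 and C4. At the transition state the angle N3-Rh1-C4 is 77°, after the step 78°.
A: Does N3 hold its place on the metal?
B: Rh1-N3 runs from 2.19 Å before the step to 2.18 Å at the saddle point and to 2.18 Å after the step.
A: After the step, acetic acid stays on the metal through O5. Before the step Rh1-O5 is 2.09 Å, at the saddle point 2.13 Å, after the step 2.19 Å.
B: Does the amide hydrogen H2 reach the acetate?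
A: The contact H2···O5 reads 1.8 Å at the saddle, against 1.9 Å before the step and 2.0 Å after the step.
B: What stays outside the energies?
A: Opening the carboxylate chelate comes before this step and is not in the barrier. Zero-point energy is missing from the electronic energies, and a hydrogen moves in this step.
B: OrbMol v2 imitates ωB97M-V/def2-TZVPD; a small network taught at this level on similar steps corrected the electronic energies.
A: Now the profile.
B: The zero is the starting form, with gas-phase electronic energy.
A: The path passes through a saddle point 5.8 kcal/mol above the start.
B: The barrier rests on one initial conformer.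
A: The step ends 5.8 kcal/mol below its start.
B: The same profile gives 11.6 kcal/mol for the reverse step.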